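`CC(C)(C)c1ccc(-[c:5]2[n:9][s:4][c:2](=O)[o:8]2)cc1`

On C5 of the ring sits a para-substituted aryl group, and C2 carries a carbonyl oxygen. Between these two carbons lie N9 and S4 on one side and O8 on the other. The reactants are `CC(C)(C)c1ccc(-[c:5]2[n:9][s:4][c:2](=O)[o:8]2)cc1` and `O=Cc1ccc(-[c:5]2[n:9][s:4][c:2](=O)[o:8]2)cc1`. The two bonds that break are C5-O8 and S4-C2, and carbon dioxide leaves with C2 and O8. C5, N9 and S4 stay joined in the other product, drawn with a positive N9 and a negative S4. The one change lies in the para position of the aryl ring: a tert-butyl group in one member, a formyl group in the other. This group sits on no atom that changes a bond and next to none; it stands further off, with the whole benzene ring between it and C5.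

The forecaster pictured O8 taking up charge while C5 took on cationic character. A group that pushes electron density through the ring toward C5 should ease the breaking of C5-O8, and one that pulls density out should hinder it. The forecaster judged the tert-butyl group a weak donor and the formyl group a conjugated acceptor. The tert-butyl member was expected to have the lower barrier and the formyl member the higher one. The forecaster reasoned that a full benzene ring between the group and C5 would keep the gap between the two barriers narrow.

Unless something else is named, an energy here is an electronic energy at ωB97M-V/def2-TZVP on geometries from B3LYP-D3(BJ)/def2-SVP in the gas phase, and a barrier is counted from the reactant at its lowest located minimum. The blind forecast that the tert-butyl member would have the lower barrier holds: the barrier in electronic energy above the reactant at its lowest located minimum at ωB97M-V/def2-TZVP//B3LYP-D3(BJ)/def2-SVP in the gas phase for the tert-butyl member, 41.0 kcal/mol, is lower than that for the formyl member, 42.5 kcal/mol. As to the size of that gap, the blind forecast of 1.2 kcal/mol for the gap by which the tert-butyl member would lie below the other, both barriers taken in electronic energy above the reactant at its lowest located minimum at ωB97M-V/def2-TZVP//B3LYP-D3(BJ)/def2-SVP in the gas phase, came out 0.3 kcal/mol too small, which counts as a hit. In the calculation, the barrier in electronic energy above the reactant at its lowest located minimum at ωB97M-V/def2-TZVP//B3LYP-D3(BJ)/def2-SVP in the gas phase of the formyl member lies 1.5 kcal/mol above that of the tert-butyl member.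

The varied group hangs on the aryl ring at C5. The bond to look at next is C5-O8, with S4-C2 as its partner in the same step. By bond order is meant the Wiberg bond order in the IAO basis, by charge the IAO charge, at B3LYP-D3(BJ)/def2-SVP. At the transition state of the tert-butyl member, C5-O8 is further along than S4-C2, and at the transition state of the formyl member, C5-O8 is further along than S4-C2. As for its place between reactant and products, the transition state is late in both members. Set side by side, the two members are about the same in the mean share of their change in bond order that the two breaking bonds have made, the charge on C5, the charge on S4, the charge on C2, the charge on O8 and the synchronicity, all at the transition state. At the end of the step, with carbon dioxide gone, the reaction energy in electronic energy between the separate, relaxed molecules of the two sides at ωB97M-V/def2-TZVP//B3LYP-D3(BJ)/def2-SVP in the gas phase for the tert-butyl member, 21.7 kcal/mol, and that for the formyl member, 22.3 kcal/mol, are about the same. For comparison, the barrier in electronic energy above the reactant at its lowest located minimum at B3LYP-D3(BJ)/def2-SVP in the gas phase for the tert-butyl member, 33.5 kcal/mol, and that for the formyl member, 34.4 kcal/mol, are about the same.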